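`C[C:2](=[CH2:9])[C:7](F)=[CH2:1].C[CH:5]=[O:3]`

One position varies in this series: the group on C5, the carbonyl carbon of the aldehyde. Six groups are tried there: methyl, ethyl, cyclopropyl, methoxymethyl, methoxycarbonyl and trifluoromethyl. The partner of every aldehyde is the same fluorinated diene, `C=C(C)C(=C)F`, and nothing on it changes from member to member.

What do all six share? Take the methyl member as the drawn example: `C[C:2](=[CH2:9])[C:7](F)=[CH2:1].C[CH:5]=[O:3]>>C[C:2]1=[C:7](F)[CH2:1][O:3][C@H:5](C)[CH2:9]1`. The diene carries a methyl group on C2 and a fluorine on C7, and its two ends are the methylene carbons C9 and C1. Two bonds form, C9-C5 and C1-O3, and they join the two molecules into a ring. No bond breaks. Inside the diene, C2-C7 rises to a double bond, while C9-C2 and C7-C1 each drop to a single bond; in the aldehyde, C5-O3 drops to a single bond. At the transition state the reacting atoms form a ring of six atoms in every member. The product, here `C[C:2]1=[C:7](F)[CH2:1][O:3][C@H:5](C)[CH2:9]1`, is a six-membered ring that holds O3, with the double bond between C2 and C7 and the varied group on C5, next to O3 and C9.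

Where does the difference sit? Directly on a reacting atom: each group hangs on C5, which takes up the new bond to C9 and keeps O3 as its neighbour. Read as drawn, the six fall into three sets. In `C[CH:5]=[O:3]`, `CC[CH:5]=[O:3]` and `[O:3]=[CH:5]C1CC1` the group holds carbon and hydrogen alone, as a chain of one carbon, a chain of two or a three-membered ring. In `COC[CH:5]=[O:3]` the carbon joined to C5 bears hydrogens and an ether oxygen. In `COC(=O)[CH:5]=[O:3]` and `[O:3]=[CH:5]C(F)(F)F` the carbon joined to C5 bears two oxygens in the ester group and three fluorines in the trifluoromethyl group, and hydrogen on neither.

How high is the climb for each group? As a convention for all that comes, energies are given in electronic energy at ωB97M-V/def2-TZVP//B3LYP-D3(BJ)/def2-SVP in the gas phase, unless something else is named, and a barrier is counted from the separated molecules. In rising order of the barrier in electronic energy above the separated molecules at ωB97M-V/def2-TZVP//B3LYP-D3(BJ)/def2-SVP in the gas phase: the trifluoromethyl member, 18.0 kcal/mol; the methoxycarbonyl member, 19.2 kcal/mol; the methoxymethyl member, 23.8 kcal/mol; the methyl member, 28.9 kcal/mol, and the ethyl member, 29.2 kcal/mol, about the same; the cyclopropyl member, 30.5 kcal/mol. The calculation spreads these six over a range of 12.5 kcal/mol between the lowest and the highest value of the barrier in electronic energy above the separated molecules at ωB97M-V/def2-TZVP//B3LYP-D3(BJ)/def2-SVP in the gas phase in the series.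

Which other quantity changes from member to member along with that climb? Take the energy of the whole reaction. Once the ring has closed, the members stand, in rising order of the reaction energy in electronic energy between the separate, relaxed molecules of the two sides at ωB97M-V/def2-TZVP//B3LYP-D3(BJ)/def2-SVP in the gas phase: the trifluoromethyl member, -34.9 kcal/mol; the methoxycarbonyl member, -31.9 kcal/mol; the methoxymethyl member, -28.3 kcal/mol; the methyl member, -26.3 kcal/mol, and the ethyl member, -26.1 kcal/mol, about the same; the cyclopropyl member, -23.6 kcal/mol. Does the reaction energy go along with the barrier here?

Among the six members, in every pair that differs in both, the lower barrier in electronic energy above the separated molecules at ωB97M-V/def2-TZVP//B3LYP-D3(BJ)/def2-SVP in the gas phase goes with the lower reaction energy between the separate, relaxed molecules of the two sides.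

Now to the transition state itself. How far have the two new bonds come there? The bond orders are of Wiberg's kind, in the IAO basis and the charges are IAO charges, at B3LYP-D3(BJ)/def2-SVP. The two forming bonds have made 43% of their change in bond order on average at the transition state of the methyl member, and the transition state of the methyl member is central. The two forming bonds have made 39% of their change in bond order on average at the transition state of the trifluoromethyl member, and the transition state of the trifluoromethyl member is early. Which of the two new bonds has come further? At the transition state of the methyl member, C9-C5 is further along than C1-O3, and C9-C5 is further along than C1-O3 at the transition state of the trifluoromethyl member. How evenly do the two bonds change across all six? In rising order of the synchronicity at the transition state: the trifluoromethyl member, 0.71; the methoxymethyl member, 0.78, and the ethyl member, 0.79, and the cyclopropyl member, 0.82, and the methyl member, 0.82, about the same; the methoxycarbonyl member, 0.88.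

The charge comes next. C5 bears the varied group and takes up the new bond to C9. What charge does it carry at the transition state? In rising order of the charge on C5 at the transition state: the methoxycarbonyl member, 0.10 e, and the trifluoromethyl member, 0.11 e, about the same; the methoxymethyl member, 0.16 e, and the cyclopropyl member, 0.17 e, and the ethyl member, 0.17 e, and the methyl member, 0.17 e, about the same. Does the charge on C5 at the transition state go along with the barrier here?

Among the six members, in every pair that differs in both, the lower barrier in electronic energy above the separated molecules at ωB97M-V/def2-TZVP//B3LYP-D3(BJ)/def2-SVP in the gas phase goes with the less positive charge on C5 at the transition state; in six further pairs the barrier differs though that charge does not.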